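The question: which bonds change in this step, and what does the calculation say of its barrier? In the carbodiimide `C[N:1]=[C:5]=[N:8]C1OCCO1`, C5 stands between N1 and N8, with a double bond to each; N1 bears a methyl group and N8 bears a ring carbon. That ring has five atoms, two of them oxygen, and the carbon attached to the chain stands between those two oxygens. In acetic acid, `C[C:2](=[O:9])[OH:6]`, C2 bears a methyl group, a double bond to O9 and a single bond to O6, and O6 bears H6. The product is `C[NH:1]/[C:5](=[N:8]/C1OCCO1)[O:9][C:2](C)=[O:6]`. The step drawn here, read from left to right, is an addition of a carboxylic acid to a carbodiimide over a ring of six, giving the O-acylisourea. H6 passes from O6 to N1: O6-H6 breaks and N1-H6 forms. The carbonyl oxygen of the acid, O9, binds the central carbon of the carbodiimide, and C5-O9 forms. N1-C5 drops to a single bond, and N1 now bears its methyl group, the former H6 and C5. O9-C2 drops to a single bond, and C2-O6 rises to a double bond. O9 now links C5 to C2, and C2 heads an acetyl group on that oxygen. Every structure stays as optimised in the gas phase; a solvent model changes the energy alone; one level serves throughout, B3LYP-D3(BJ)/def2-SVP, and the energies are electronic; the zero of every barrier is the separated molecules. From a conductor-like polarizable continuum model of acetonitrile to the SMD (solvation model based on density) continuum model of acetonitrile this step's barrier goes from 5.3 kcal/mol to 6.2 kcal/mol, and the shift is +0.9 kcal/mol. Among the steps counted for the class, 47 in all, the same change of model shifts the barrier by +0.9 kcal/mol in the median, and by +0.6 kcal/mol to +1.2 kcal/mol in eight of ten; this step is one of the counted; it lies within that span. For a further step that belongs to this class, the estimate of the barrier in the SMD model of acetonitrile is the value in the conductor-like model of acetonitrile plus 0.9 kcal/mol; the margin on that is 0.3 kcal/mol, the farthest that the span runs from its median; the margin takes up the spread of the shift: how near a continuum model comes to a real solvent is another matter. Put to this step, the rule gives 5.3 kcal/mol plus 0.9 kcal/mol, or 6.2 kcal/mol: to the tenth the barrier computed in the SMD model of acetonitrile; with nothing added the gap would be 0.9 kcal/mol. For steps of this kind the more reliable ωB97M-V/def2-TZVP puts the gas-phase barrier about 6 kcal/mol higher than B3LYP-D3(BJ)/def2-SVP does.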